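The step runs as follows: `[Pd:4](<-[P:1](C(C)(C)C)(C(C)(C)C)c1ccccc1-c1ccccc1)([Cl:2])[C@@H:6]([CH2:5]c1cc(cn2c1ncc2[N+](=O)[O-])Cl)C(OC)=O>>[PdH:4]<-1([Cl:2])(<-[P:1](C(C)(C)C)(C(C)(C)C)c2c(cccc2)-c2ccccc2)<-[CH:6](=[CH:5]1c1c2n(cc(Cl)c1)c(cn2)[N+](=O)[O-])C(OC)=O`. In the drawing Pd4-H5 forms while C5-H5 breaks; C5 joins Pd4 as part of the bound alkene. The change drawn is a beta-hydride elimination at palladium. The ligands of Pd4 at the start include a biphenylyl di-tert-butylphosphine and chloride. C6 carries a methyl ester, and C5 carries a fused bicyclic heteroaryl ring bearing chlorine and a nitro group. At the start H5 and C5 are held by Pd4 in an agostic contact that is not drawn. On Pd4, C6 lies opposite P1 at the start and the former H5 opposite Cl2 at the end; rearranged forms were left out.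

A blind forecast came first, made from the structures, the kind of step and a remark on the starting form, with no number in hand. The forecaster took the start for a crowded, low-coordinate palladium centre already prepared for the step, with the carbon-hydrogen bond leaning into the vacant site, no ligand needing to leave and no rotation needed about the C5-C6 bond, and it judged the barrier small, only the cost of stretching a weakened bond. It reasoned that the migrating hydrogen would end comfortably opposite chloride and the new alkene opposite the phosphine. The ester and the electron-poor ring made that alkene a good acceptor but a weak donor, it argued, and back-donation from the electron-rich metal hydride would help hold it, against the bulk of the phosphine and the alkene substituents. The ester also strengthened the bond between palladium and C6, which penalised elimination, while conjugation of the new double bond with the ring and the carbonyl offset that penalty. It therefore looked for a slightly uphill step on a shallow profile, with a late saddle point in which the metal-hydrogen bond was almost formed and the carbon-hydrogen bond well stretched.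

The neural network potential OrbMol v2 produced structures and energies. Zero-point energy is left out of the electronic energies, and a hydrogen moves in this step. OrbMol v2 approximates ωB97M-V/def2-TZVPD; a small network trained at this level on similar steps corrected the electronic energies. The calculation then gives the energies in turn. The measure is gas-phase electronic energy, from the starting form, unless noted. The step requires a climb of 3.9 kcal/mol in electronic energy to the saddle point and an activation barrier of 3.3 kcal/mol in free energy (298 K, one atmosphere, Grimme's treatment of low modes). The barrier comes from one initial conformer. On the barrier in electronic energy the forecaster said 5.0 kcal/mol, which is 1.1 kcal/mol too high. The correction enters the electronic energy only, and the thermal terms are the potential's own. The second minimum sits 1.7 kcal/mol above the first in electronic energy, and the free energy of the step at 298 K comes to 1.6 kcal/mol. The forecast of 3.0 kcal/mol for end minus start in electronic energy turned out 1.3 kcal/mol too high. In one direction, forward or back, the barrier lies near the method's error. Pd4-H5 passes from 1.55 Å at the top of the barrier to 1.52 Å in the final form. The guess of 1.59 Å for Pd4-H5 in the transition structure lay 0.04 Å too long. C5-H5 is 1.20 Å in the starting form and 1.67 Å at the top of the barrier. For C5-H5 at the saddle the guess stood at 1.50 Å, 0.17 Å too short. Pd4-C5 is 2.30 Å in the starting form and 2.24 Å at the top of the barrier. In the starting form Pd4-C6 is 2.04 Å, at the top of the barrier 2.14 Å, in the final form 2.29 Å, and C6-C5 is 1.47 Å in the starting form, 1.40 Å at the top of the barrier and 1.36 Å in the final form. Pd4-P1 moves from 2.40 Å through 2.34 Å at the top of the barrier to 2.29 Å, and Pd4-Cl2 is 2.33 Å in the starting form, 2.38 Å at the top of the barrier and 2.42 Å in the final form. The angle P1-Pd4-H5 is 82° at the top of the barrier and 71° in the final form. At the end the two groups on the bound alkene stand on opposite sides of the double bond.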